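`[Rh+2:3]<-1<-2<-3<-4([O:6]C(=[O:1])C(C)(C)C)(<-[c-]5([c]1(C)[c]4(C)[c]2([c]35C)C)C)<-[n:5]1c(cc(c2c1n(Cc1ccncc1)nc2)C(=O)O)-c1sc(C)c[cH:4]1>>[Rh+2:3]<-1<-2<-3<-4<-5(<-[O:6]=C([OH:1])C(C)(C)C)(<-[c]6(C)[c]1([c]4(C)[c]2(C)[c-]36C)C)[c:4]1c(-c2cc(c3cnn(c3[n:5]25)Cc2ccncc2)C(=O)O)sc(c1)C`

Start at the far end of the first structure, at the pyridine ring that hangs from a methylene. That methylene leads to a nitrogen of a pyrazole, which is fused to another pyridine ring carrying a carboxylic acid. The nitrogen of that ring, N5, lends electrons to Rh3, and the carbon beside N5 holds a methylated thiophene whose C4 bears H4. The ligands on Rh3 at the start include pentamethylcyclopentadienyl and pivalate. O6 holds the pivalate on the metal, and O1 hangs free. The drawing omits it, but at the start C4 is in contact with Rh3. The step is a carbon-hydrogen cleavage at rhodium in which a bound carboxylate takes the hydrogen. In the drawing Rh3-C4 and H4-O1 form while C4-H4 breaks. The neural network potential OrbMol v2 yielded both energies and geometries.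

The forecaster saw the drawing, the type of step and a note on the start, and no number. It read the metal as a crowded, cationic centre with O1 as the internal base, and it reckoned that the contact at C4 had already paid much of the cost of bringing the carbon-hydrogen bond into place. The electron-rich thiophene and a fairly good base pointed it to a concerted proton shuttle, reached early to midway, with the metal-carbon bond largely formed and the proton about midway between C4 and O1. Against this it weighed the fused ring, whose picolyl group crowded the methylated ring and the carboxylate, and the metallacycle that had to flatten as it formed, and it raised its barrier a little. It judged that the strong rhodium-thienyl bond and the neutral pivalic acid, held through its carbonyl oxygen, roughly offset the lost carbon-hydrogen bond and the anionic oxygen's hold on the metal, leaving the step slightly downhill. It placed the metal-carbon distance a little beyond the final bond and took the carbon-hydrogen bond as clearly stretched.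

The complex is a singly charged cation, taken without a counterion. The barrier is counted from the form with one free carboxylate arm, not from the chelate. OrbMol v2 aims to copy ωB97M-V/def2-TZVPD; a small network taught at that level on similar steps corrected its electronic energies. Zero-point energy is missing from the electronic energies, while a hydrogen moves in this step. The scale is gas-phase electronic energy, from the starting minimum. The calculation found a saddle point 7.2 kcal/mol above the start. The barrier rests on one starting conformer. The guess for the barrier, 13.0 kcal/mol, was 5.8 kcal/mol too high. The second minimum sits 10.0 kcal/mol below the first, and the profile gives 17.2 kcal/mol for the reverse step. The guess of -2.0 kcal/mol for the end minus the start turned out 8.0 kcal/mol too high.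

Now the geometry. Rh3-C4 is 2.57 Å before the step, 2.21 Å in the transition state and 2.02 Å after the step. The guess for Rh3-C4 in the transition state, 2.17 Å, ended up 0.04 Å too short. C4-H4 is 1.08 Å before the step and 1.31 Å in the transition structure. For C4-H4 at the saddle point the forecast was 1.34 Å, 0.03 Å too long. H4-O1 is 1.32 Å in the transition state and 0.98 Å after the step. The angle C4-H4-O1 measures 168° in the transition structure. Rh3-O6 is 2.06 Å before the step, 2.10 Å at the saddle and 2.17 Å after the step. The angle N5-Rh3-C4 is 77° at the saddle point and 78° after the step. Only this one step of the cycle was calculated.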